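`C/[N:8]=[N+:9](\C)[N-:4]C(=O)C(F)(F)F.CCO[C:2]#[CH:5]`

The bonds that have to be made and broken among N8, N9, N4, C2 and C5 can all be read from the drawing: `C/[N:8]=[N+:9](\C)[N-:4]C(=O)C(F)(F)F.CCO[C:2]#[CH:5]>>CCO[C:2]1=[CH:5][N:4](C(=O)C(F)(F)F)[N:9](C)[N:8]1C`. As drawn, from left to right, this step is a 1,3-dipolar cycloaddition of an azimine to an alkyne.

The azimine, `C/[N:8]=[N+:9](\C)[N-:4]C(=O)C(F)(F)F`, is an open chain of three nitrogens. N8 stands at one end and carries a methyl group. N9 is the middle nitrogen; it carries a second methyl group and the formal positive charge. N4 stands at the other end, carries the formal negative charge and is bonded to the carbonyl carbon of a trifluoroacetyl group. As drawn, N8 is double-bonded to N9, and a single bond links N9 to N4. The alkyne, `[CH:5]#[C:2]OCC`, has two carbons joined by a triple bond. C2 carries an ethoxy group through its oxygen, and C5 carries a hydrogen.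

Two new bonds are needed, and each joins an end of the nitrogen chain to an end of the alkyne. N8, the end with the methyl group, bonds to C2, the carbon with the ethoxy group: N8-C2 forms. N4, the end with the trifluoroacetyl group, bonds to C5, the carbon with the hydrogen: N4-C5 forms. N8-N9 drops to a single bond, and C2-C5 drops to a double bond. No atom leaves.

The product, `CCOC1=CN(C(=O)C(F)(F)F)N(C)N1C`, is a five-membered ring of three nitrogens and two carbons. Its one double bond has the ethoxy group on one carbon and the hydrogen on the other. No formal charges remain: each ring nitrogen now has three single bonds and bears its methyl or trifluoroacetyl group.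

Geometries from B3LYP-D3(BJ)/def2-SVP; on them electronic energies in the gas phase, barriers from the separated molecules. This step's barrier is 4.5 kcal/mol at B3LYP-D3(BJ)/def2-SVP and 10.4 kcal/mol at B3LYP-D3(BJ)/def2-TZVP: it moves by +5.9 kcal/mol. Eight of ten of the 255 steps of its class computed alike show a move between +3.7 kcal/mol and +6.3 kcal/mol, with a median of +5.2 kcal/mol: this step lies inside that span. Add the class's median to a barrier at B3LYP-D3(BJ)/def2-SVP: in eight of ten or more of these steps the sum lay within 1.5 kcal/mol of the barrier at B3LYP-D3(BJ)/def2-TZVP; on a next step of the class allow for as much. Tried on this step: 9.7 kcal/mol expected, 10.4 kcal/mol found at B3LYP-D3(BJ)/def2-TZVP: off by 0.7 kcal/mol, inside the allowance.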